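The bonds to be broken and made are read off this drawing: `Cc1ccc([C:7]2=[CH:5][O:2][C:3]2(C)C)cc1>>Cc1ccc([C:7]([CH:5]=[O:2])=[C:3](C)C)cc1`. As drawn, from left to right, this step is a four-electron ring opening of a 2H-oxete. The reactant is built on a four-membered ring of C7, C5, O2 and C3. C7 and C5 share the ring's double bond, C5 is tied to O2, O2 to C3, and C3 back to C7. Outside the ring, C7 carries a para-tolyl group, C5 carries one hydrogen, and C3 carries two methyl groups. O2-C3 breaks, and this is the one bond of the drawing that is lost. No link forms between atoms that were apart in the reactant. O2-C5 rises to a double bond. C5-C7 drops to a single bond. C7-C3 rises to a double bond. O2 is bound to two carbons in the reactant and to C5 alone in the product, and C3 holds no oxygen there. The product is an aldehyde: C5, with its hydrogen, is the carbonyl carbon, and C7 and C3 are the two ends of a tetrasubstituted alkene. The geometries are those optimised in the gas phase, and a solvent model enters by single-point energies on them; the barriers told here are electronic energies, all at B3LYP-D3(BJ)/def2-SVP; each barrier stands above the reactant at its lowest located minimum. For this step a barrier of 24.7 kcal/mol in the gas phase stands beside one of 22.7 kcal/mol in a conductor-like polarizable continuum model of acetonitrile; the shift with the change of medium is -2.0 kcal/mol. Among the steps counted for the class, 318 in all, the median shift of the barrier is -1.7 kcal/mol; eight of ten lie between -2.4 kcal/mol and -0.8 kcal/mol; this step, itself counted, lies within that span. For a further step that belongs to this class, the barrier in the gas phase less 1.7 kcal/mol serves as the estimate of the one in the conductor-like model of acetonitrile, the margin being 0.9 kcal/mol, the span's greatest distance from the median; no error of a continuum model is in that margin, only the spread of the shift; more than half of the median shift is margin here (0.9 kcal/mol of 1.7 kcal/mol): the direction carries to a further step, the size much less so. With this step's own numbers the rule reads 24.7 kcal/mol less 1.7 kcal/mol, or 23.0 kcal/mol; the barrier computed in the conductor-like model of acetonitrile is 22.7 kcal/mol, and that leaves 0.3 kcal/mol, inside the margin; the barrier in the gas phase, left as it is, lies 2.0 kcal/mol from the value computed in the conductor-like model of acetonitrile.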